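`COc1cccc[c:2]1[C:3](=O)[N:5]=[N+:6]=[N-:8]`

C2-N5 forms, C2-C3 breaks and N5-N6 breaks. C3-N5 rises to a double bond and N6-N8 to a triple bond, and N6 and N8 leave as molecular nitrogen, `[N:6]#[N:8]`. The ring carbon C2 starts out bonded to the carbonyl carbon C3, and C3 carries the azide chain of N5, N6 and N8. In the product `COc1cccc[c:2]1[N:5]=[C:3]=O`, C2 is bonded to N5 instead. All of these changes belong to one step, from `COc1ccccc1C(=O)N=[N+]=[N-]` over one saddle point.

How high is that saddle point? A careful reader asks something else before accepting any answer: high in which energy, and high above what? A barrier quoted with neither is an unfinished statement, so the convention has to come before the number: barriers are counted from the reactant at its lowest located minimum; unless something else is named they are given in electronic energy, in the gas phase, at ωB97M-V/def2-TZVP//B3LYP-D3(BJ)/def2-SVP. On that convention the step has a barrier of 27.3 kcal/mol in electronic energy above the reactant at its lowest located minimum at ωB97M-V/def2-TZVP//B3LYP-D3(BJ)/def2-SVP in the gas phase.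

Bare electronic energy leaves out the vibrations of the molecule. What happens once the zero-point term is included? The step then has a barrier of 24.3 kcal/mol in electronic energy with zero-point energy above the reactant at its lowest located minimum at ωB97M-V/def2-TZVP//B3LYP-D3(BJ)/def2-SVP in the gas phase. Is enthalpy a further number again? The calculation arrives at a barrier of 24.8 kcal/mol in enthalpy above the reactant at its lowest located minimum at ωB97M-V/def2-TZVP//B3LYP-D3(BJ)/def2-SVP in the gas phase. The next thing to ask for is the free energy, and here the step has a barrier of 23.6 kcal/mol in free energy (harmonic, 1 atm) above the reactant at its lowest located minimum at ωB97M-V/def2-TZVP//B3LYP-D3(BJ)/def2-SVP in the gas phase.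

That figure still rests on a harmonic treatment of every mode, so what do the low modes do to it? Treated after Grimme, they leave the step with a barrier of 23.8 kcal/mol in free energy (low modes after Grimme, 1 atm) above the reactant at its lowest located minimum at ωB97M-V/def2-TZVP//B3LYP-D3(BJ)/def2-SVP in the gas phase. The correction can also be stated as a shift: going from electronic energy to free energy (low modes after Grimme, 1 atm) at B3LYP-D3(BJ)/def2-SVP in the gas phase lowers the barrier, counted from the reactant at its lowest located minimum, by 3.5 kcal/mol.

One choice remains within the free energy. A standard state names the pressure or concentration at which every species is taken to stand when a free energy is quoted, and for dissolved species that reference is a fixed concentration. With the harmonic treatment, that reference brings a barrier of 23.6 kcal/mol in free energy (harmonic, 1 M) above the reactant at its lowest located minimum at ωB97M-V/def2-TZVP//B3LYP-D3(BJ)/def2-SVP in the gas phase. With the low modes after Grimme, it brings a barrier of 23.8 kcal/mol in free energy (low modes after Grimme, 1 M) above the reactant at its lowest located minimum at ωB97M-V/def2-TZVP//B3LYP-D3(BJ)/def2-SVP in the gas phase.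

From where has all of this been counted? One molecule reacts here. Does the path itself offer a starting point of its own? Counted from there, the step has a barrier of 27.3 kcal/mol in electronic energy above the minimum at the reactant end of the path at ωB97M-V/def2-TZVP//B3LYP-D3(BJ)/def2-SVP in the gas phase.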